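The question is how high the barrier of the step `CC(C)(C)c1cc[c:2]([O:3]/[CH:4]=[N:8]/C)nc1>>CC(C)(C)c1cc[c:2]([N:8](C)[CH:4]=[O:3])nc1` stands and what its transition state looks like. The step drawn here, read from left to right, is a Chapman rearrangement.

The forecaster saw the two structures, the bonds that change, the level, the medium and the question, and it saw no number of the calculation. The drawing offers the following. The reactant carries a six-membered ring with one ring nitrogen. C2 is the ring carbon next to that nitrogen, and it bears O3. O3 is joined to C4, C4 is joined by a double bond to N8, and N8 bears a methyl group. A tert-butyl group stands on the ring carbon opposite C2. In the product, N8 is bonded to C2, to C4 and to the methyl group, and C4 bears O3 as a double-bonded oxygen. In this step C2-N8 forms and C2-O3 breaks, while O3-C4 rises to a double bond and C4-N8 drops to a single bond.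

The forecaster pictured the lone pair on N8 attacking C2 during the loosening of C2-O3. It reasoned that C2 would carry a partial negative charge at the transition state, and that the ring nitrogen next to C2 would accept this charge directly. That help should bring the barrier down. The forecaster expected the cyclic arrangement of C2, O3, C4 and N8 to keep the barrier up all the same. It judged that the ring nitrogen would push the geometry strongly toward neither side, and that bond formation and bond cleavage would both have gone a good way at the transition state. The transition state should therefore sit centrally between reactant and product. The forecaster assumed that bonds from oxygen to carbon were intrinsically shorter than those from nitrogen, and it expected C2-O3 to be slightly shorter than C2-N8 at the saddle point.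

Now the calculation. The saddle point on the path has a single imaginary frequency of 574i cm-1. Of the stretching of the two forming and breaking bonds in the imaginary mode, C2-O3 makes up 60%.

Take the bond that is lost. The optimised structures have C2-O3 measuring 1.38 Å at the reactant end of the path, then C2-O3 measuring 1.75 Å at the transition state. The forecast of 1.90 Å for C2-O3 is 0.15 Å longer than the calculated value and counts as a hit.

On the nitrogen side, the path ends with C2-N8 measuring 1.42 Å at the product end of the path, and the saddle point has C2-N8 measuring 1.87 Å at the transition state. The forecast of 1.95 Å for C2-N8 is 0.08 Å longer than the calculated value and counts as a hit.

How far have the bonds come at that point? By bond order is meant the Wiberg bond order in the IAO basis, by charge the IAO charge, at B3LYP-D3(BJ)/def2-SVP. The two bonds to C2 show a bond order of 0.47 for C2-N8 at the transition state and a bond order of 0.51 for C2-O3. Inside the chain that links O3 to N8, the saddle point has a bond order of 1.32 for O3-C4 and a bond order of 1.60 for C4-N8. C2-N8 has made 44% of its change in bond order, and C2-O3 has made 46% of its change in bond order. On average the two forming and breaking bonds stand at 45% of their change in bond order. At the transition state, C2-O3 and C2-N8 are about equally far along. Along the path the bonds change in one stage. The blind forecast that the transition state would be central holds: the saddle point is central.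

The two heteroatoms that exchange C2 also have charges to report. For the oxygen the calculation has -0.32 e on O3 at the reactant end of the path and -0.40 e on O3 at the transition state. For the nitrogen the figures are -0.32 e on N8 at the reactant end of the path and -0.24 e on N8 at the transition state.

That leaves the energies. Unless the sentence names something else, read every energy as electronic energy at ωB97M-V/def2-TZVP on geometries from B3LYP-D3(BJ)/def2-SVP in the gas phase and every barrier as measured from the reactant at its lowest located minimum. Comparing the two ends of the step, the calculation arrives at a -22.2 kcal/mol reaction energy in electronic energy between the reactant and the product, each at its lowest located minimum at ωB97M-V/def2-TZVP//B3LYP-D3(BJ)/def2-SVP in the gas phase.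

The surrounding medium enters next. At B3LYP-D3(BJ)/def2-SVP, in electronic energy, the SMD (solvation model based on density) continuum model of acetonitrile in place of the gas phase lowers the barrier, counted from the reactant at its lowest located minimum, by 2.5 kcal/mol. At B3LYP-D3(BJ)/def2-SVP, in electronic energy, the SMD (solvation model based on density) continuum model of toluene in place of the gas phase lowers the barrier, counted from the reactant at its lowest located minimum, by 1.5 kcal/mol.

The height of the barrier itself comes last. Level after level on the same structures (the saddle point and the minima on both sides, from B3LYP-D3(BJ)/def2-SVP), the barrier in electronic energy above the reactant at its lowest located minimum in the gas phase reads 40.5 kcal/mol at B3LYP-D3(BJ)/def2-SVP, 40.6 kcal/mol at B3LYP-D3(BJ)/6-31G(d), 43.1 kcal/mol at M06-2X/6-311+G(d,p), 39.7 kcal/mol at PBE0-D3(BJ)/def2-SVP and 40.4 kcal/mol at ωB97M-V/def2-TZVP. The blind forecast of 33.0 kcal/mol for the barrier in electronic energy above the reactant at its lowest located minimum at ωB97M-V/def2-TZVP//B3LYP-D3(BJ)/def2-SVP in the gas phase lies 7.4 kcal/mol under the calculated value.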